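`O/[N:2]=[CH:1]\O.C/[CH:4]=[CH:6]\N`

The bonds at stake are C4-C1, C6-N2, C6-C4 and C1-N2, in the reaction `O/[N:2]=[CH:1]\O.C/[CH:4]=[CH:6]\N>>C[CH:4]1[CH:1](O)[N:2](O)[CH:6]1N`. The class of this step gathers steps that start from two molecules, drawn from a public data set and recomputed at one level, in each of which, as here, a carbon-carbon bond forms, a carbon-nitrogen bond forms, a carbon-carbon double bond becomes a single bond and a carbon-nitrogen double bond becomes a single bond. In the steps of one class the same bonds change and the same ones share an atom; the members have at most 10 non-hydrogen atoms.

One partner has four non-hydrogen atoms and is built around the double bond C1-N2. C1 carries a hydroxyl group and one hydrogen, N2 carries a hydroxyl group of its own, and the two hydroxyl groups stand cis across the double bond. The other partner also has four non-hydrogen atoms and is built around the double bond C6-C4. C4 carries a methyl group and one hydrogen, C6 carries an amino group and one hydrogen, and the methyl and amino groups stand cis. C4-C1 forms, joining the carbon with the methyl group to the carbon with the hydroxyl group. C6-N2 forms, joining the carbon with the amino group to the nitrogen with the hydroxyl group. C6-C4 drops to a single bond, and C1-N2 drops to a single bond. The product holds a new four-membered ring of three carbon atoms and one nitrogen atom, in which C4 bears the methyl group, C1 a hydroxyl group, N2 a hydroxyl group and C6 the amino group, with one hydrogen on each ring carbon.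

In this class two molecules meet at the saddle point; level, geometries and harmonic frequencies: B3LYP-D3(BJ)/def2-SVP; ideal gases, 298.15 K, 1 atm each; barriers count from the separated molecules. A free energy of activation holds more than the electronic barrier: the changes in zero-point energy and thermal enthalpy, and the entropy change times minus the temperature. The electronic barrier of this step, 45.0 kcal/mol, becomes 58.7 kcal/mol in free energy: the correction amounts to +13.7 kcal/mol. By itself the entropy term is +13.7 kcal/mol: two molecules that moved freely are one unit at the saddle point, and that motion is now vibration. In the 82 steps counted for this class the median correction is +13.4 kcal/mol, four in five from +12.1 kcal/mol to +14.4 kcal/mol; this step's correction lies inside that range. A margin of 1.3 kcal/mol around the electronic barrier plus 13.4 kcal/mol took in at least four in five of these steps: keep it for a further step. 45.0 kcal/mol plus 13.4 kcal/mol makes 58.4 kcal/mol; computed: 58.7 kcal/mol; the gap, 0.3 kcal/mol, lies inside the margin.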